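In `C[C@H:9]1[O:3]C[C:5]1=O>>C[C-:9]=[O+:3]C[CH:5]=O` C5-H9 forms, C9-H9 breaks and C9-C5 breaks. Steps of two public data sets, computed anew, with the same pattern of forming, breaking and order-changing bonds between the same elements make up its class.

The reactant is a ketone held in a four-membered ring. The ring runs from C9 to O3, on to an unlabelled methylene carbon, then to C5 and back to C9. C5 is the ketone carbon: it carries a double bond to an oxygen outside the ring, and it bears no hydrogen. C9 is the stereocentre of the molecule, with a methyl group, H9, O3 and C5 as its four substituents. O3 is the ring oxygen, bonded to C9 and to the methylene carbon, and the methylene carbon links O3 to C5.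

H9 starts on C9 and ends on C5, the ring neighbour of C9. These two carbons are also the atoms of the ring bond that is lost: C9-H9 breaks, C5-H9 forms, and C9-C5 breaks in the same step.

The product is an open chain. C5 is now the carbon of an aldehyde group, bearing the former H9 and its oxygen, and it remains attached to the methylene carbon. C9-O3 rises to a double bond. O3 carries a formal positive charge, and C9, which keeps its methyl group, carries a formal negative charge, on a molecule that is neutral overall as drawn.

At the saddle point C9, H9 and C5 form a three-membered ring, and C9-O3 lies outside that ring.

On geometries from B3LYP-D3(BJ)/def2-SVP throughout: electronic energies in the gas phase, with barriers from the minimum at the reactant end of the path. Between B3LYP/def2-SVP and B3LYP-D3(BJ)/def2-SVP this step's barrier moves by +0.5 kcal/mol: from 57.9 kcal/mol to 58.4 kcal/mol. Of its class 223 steps are computed alike: for them that move has a median of -0.3 kcal/mol, and eight of ten lie between -0.6 kcal/mol and +0.2 kcal/mol: this step lies over the upper end of that span. The class's median move, -0.3 kcal/mol, is small: what counts on a next step of this class computed alike is the allowance: the barrier at B3LYP/def2-SVP with the median added came within 0.5 kcal/mol of the barrier at B3LYP-D3(BJ)/def2-SVP in eight of ten or more of these steps. This step's own sum, 57.6 kcal/mol, misses its barrier at B3LYP-D3(BJ)/def2-SVP by 0.8 kcal/mol: more than the allowance; without the median added the miss is 0.5 kcal/mol; this step is one of the 223 steps counted.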